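`C[Si](C)(C)/[CH:3]=[CH:4]/[CH:7]=[CH2:8].O=[N+]([O-])[CH:2]=[CH2:6]`

Six atoms carry all the change at the saddle point: C3, C4, C7 and C8 of the diene, C2 and C6 of the alkene, closed into one ring of reacting atoms. The approach is exo. Full reaction for reference: `C[Si](C)(C)/[CH:3]=[CH:4]/[CH:7]=[CH2:8].O=[N+]([O-])[CH:2]=[CH2:6]>>C[Si](C)(C)[C@@H:3]1[CH:4]=[CH:7][CH2:8][C@@H:2]([N+](=O)[O-])[CH2:6]1`.

The diene is `C[Si](C)(C)/[CH:3]=[CH:4]/[CH:7]=[CH2:8]`. Its trimethylsilyl group stands on C3, and C8 is the free methylene end. The other molecule is `O=[N+]([O-])[CH:2]=[CH2:6]`. The nitro group stands on C2, and C6 is its methylene end.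

Reading the bonds off the drawings. C8-C2 forms. C3-C6 forms. That joins the carbon bearing the nitro group to the unsubstituted end of the diene, and the carbon bearing silicon to the methylene end of the alkene. C7-C4 rises to a double bond. C8-C7 drops to a single bond, C4-C3 drops to a single bond, and C2-C6 drops to a single bond. The product is `C[Si](C)(C)[C@@H:3]1[CH:4]=[CH:7][CH2:8][C@@H:2]([N+](=O)[O-])[CH2:6]1`, a cyclohexene with the silyl and nitro groups on ring carbons separated by C6.

Bookkeeping note to self: the saddle point and the minima on both sides were optimised at B3LYP-D3(BJ)/def2-SVP in the gas phase. The two other levels are single points on those same structures.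

Questions to carry through. How high is the barrier at the level that produced the geometries? What does each of the other two levels make of it? How does the reaction energy come out at each?

Convention before any energy: barriers are counted from the separated molecules; unless something else is named they are given in electronic energy, in the gas phase, at B3LYP-D3(BJ)/def2-SVP.

For the climb at the geometries' own level, the calculation finds a barrier of 8.2 kcal/mol in electronic energy above the separated molecules at B3LYP-D3(BJ)/def2-SVP in the gas phase. For the whole step it has a reaction energy of -49.4 kcal/mol in electronic energy between the separate, relaxed molecules of the two sides at B3LYP-D3(BJ)/def2-SVP in the gas phase.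

Next level, same basis set name. The single points yield a barrier of 12.7 kcal/mol in electronic energy above the separated molecules at ωB97X-D/def2-SVP//B3LYP-D3(BJ)/def2-SVP in the gas phase. As a shift, going from B3LYP-D3(BJ)/def2-SVP to ωB97X-D/def2-SVP//B3LYP-D3(BJ)/def2-SVP, in electronic energy in the gas phase, raises the barrier, counted from the separated molecules, by 4.5 kcal/mol. The step itself comes with a reaction energy of -57.0 kcal/mol in electronic energy between the separate, relaxed molecules of the two sides at ωB97X-D/def2-SVP//B3LYP-D3(BJ)/def2-SVP in the gas phase.

Then the level with the other basis set. Here the computed result is a barrier of 14.3 kcal/mol in electronic energy above the separated molecules at M06-2X/def2-TZVP//B3LYP-D3(BJ)/def2-SVP in the gas phase. For the step as a whole there is a reaction energy of -47.8 kcal/mol in electronic energy between the separate, relaxed molecules of the two sides at M06-2X/def2-TZVP//B3LYP-D3(BJ)/def2-SVP in the gas phase. As for the shift, going from B3LYP-D3(BJ)/def2-SVP to M06-2X/def2-TZVP//B3LYP-D3(BJ)/def2-SVP, in electronic energy in the gas phase, raises the barrier, counted from the separated molecules, by 6.0 kcal/mol.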